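The forecaster saw the drawn structures, the list of bonds that change, the level and the medium. It saw no energy, no length and no bond order. The reaction on the page is `C#CC(C)(O)[C:4](C)([OH:7])[CH2:6]C>>C#CC(C)(O)[C:4](C)=[O:7].C[CH3:6]`.

What do the structures alone say? The reactant `C#CC(C)(O)[C:4](C)([OH:7])[CH2:6]C` carries a hydroxyl group on C4, and C4 also carries a methyl group, an ethyl group and the neighbouring carbinol carbon with its ethynyl group. The ethyl group leaves as ethane, `C[CH3:6]`, and the ketone `C#CC(C)(O)[C:4](C)=[O:7]` stays. For that, C4-C6 breaks, O7-H7 breaks, and C6-H7 forms. The carbon-oxygen bond C4-O7 rises to a double bond. The four reacting atoms C4, O7, H7 and C6 close a ring of four atoms at the transition state.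

How high would the climb be? The forecaster reasoned that a hydrogen must pass from oxygen to carbon inside a small ring while the carbon-carbon bond stretches in that same ring. It reasoned that the receiving carbon is a saturated alkyl carbon that offers the hydrogen no low-lying orbital. The barrier was expected to be very high on that account. The forecaster thought that the substituents on C4 would steady the developing carbonyl group somewhat and that the ethyl group would leave reasonably well, so it guessed a value somewhat under that of the simplest analogue.

What would the saddle point look like? The forecaster expected a central transition state. The carbon-carbon bond should then be clearly stretched and still present, and the oxygen-hydrogen bond should be appreciably lengthened.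

Now the calculation, geometry to begin with. The bond from oxygen to hydrogen starts with O7-H7 measuring 0.97 Å at the reactant end of the path, and the optimised saddle point has O7-H7 measuring 1.34 Å at the transition state. On this distance, the forecast of 1.30 Å for O7-H7 is 0.04 Å shorter than the calculated value and counts as a hit.

The bond to the ethyl group comes next. In the reactant minimum the structure shows C4-C6 measuring 1.55 Å at the reactant end of the path, and at the top of the path there is C4-C6 measuring 1.96 Å at the transition state. The forecast of 2.10 Å for C4-C6 is 0.14 Å longer than the calculated value and counts as a hit.

The new bond to hydrogen completes the ring. The saddle point has C6-H7 measuring 1.37 Å, and the finished ethane has C6-H7 measuring 1.10 Å at the product end of the path. The motion across the top is described by a single imaginary frequency of 1857i cm-1; of the stretching of the three forming and breaking bonds in the imaginary mode, C6-H7 makes up 56%, and of the stretching of the three forming and breaking bonds in the imaginary mode, O7-H7 makes up 44%.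

How far has each bond come? For what follows, charges are IAO charges and bond orders are Wiberg bond orders in the IAO basis, at B3LYP-D3(BJ)/def2-SVP. By that count, O7-H7 has covered 73% of the way to its product bond order at the transition state, and C4-C6 has covered 53% of the way to its product bond order. For the forming bond, C6-H7 has covered 29% of the way to its product bond order. Over the set, the three forming and breaking bonds have made 52% of their change in bond order on average, and the calculation assigns a synchronicity of 0.78 at the transition state. As to where the saddle point lies, the blind forecast that the transition state would be central holds: this is a central transition state.

What about the charges in the ring? O7 goes from a charge of -0.53 e on O7 at the reactant end of the path to a charge of -0.66 e on O7 at the transition state. C6 goes from a charge of -0.25 e on C6 at the reactant end of the path to a charge of -0.37 e on C6 at the transition state.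

The energy remains. Here the level is ωB97M-V/def2-TZVP//B3LYP-D3(BJ)/def2-SVP in the gas phase and the energies are given in electronic energy, unless something else is named; a barrier is counted from the minimum at the reactant end of the path. The two ends of the path are separated by a reaction energy of 7.8 kcal/mol in electronic energy between the minima at the two ends of the path at ωB97M-V/def2-TZVP//B3LYP-D3(BJ)/def2-SVP in the gas phase. At the level of the geometry the step has an 81.2 kcal/mol barrier in electronic energy above the minimum at the reactant end of the path at B3LYP-D3(BJ)/def2-SVP in the gas phase. The reference level yields an 83.0 kcal/mol barrier in electronic energy above the minimum at the reactant end of the path at ωB97M-V/def2-TZVP//B3LYP-D3(BJ)/def2-SVP in the gas phase. Concerning that height, the blind forecast of 75.0 kcal/mol for the barrier in electronic energy above the minimum at the reactant end of the path at ωB97M-V/def2-TZVP//B3LYP-D3(BJ)/def2-SVP in the gas phase lies 8.0 kcal/mol under the calculated value.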